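Which groups sit on or next to the reacting atoms of `CC(=O)OC[C:1]([C:5](C)=[CH2:8])=[N+:7]=[N-:3]>>CC(=O)OC[C:1]1=[C:5](C)[CH2:8][N:3]=[N:7]1`? The diazo carbon C1 carries an acetoxymethyl group. Its neighbour C5 is an alkene carbon with a methyl group, and the alkene ends in the methylene carbon C8. In the diazo group, the inner nitrogen N7 has a formal positive charge and the terminal nitrogen N3 a formal negative charge.

The step drawn here, read from left to right, is a 1,5-electrocyclisation of a vinyldiazo compound to a 3H-pyrazole.

What is each molecule? The reactant, `C=C(C)C(COC(C)=O)=[N+]=[N-]`, is an open-chain acetate ester that holds a diazo group and an alkene on neighbouring carbons. The product, `CC(=O)OCC1=C(C)CN=N1`, is also an acetate ester, but it holds a five-membered ring with two adjacent nitrogens, and it has no formal charges.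

Which bonds are new, and which are gone? The atoms C8, C5, C1, N7 and N3 form an unbranched chain in the reactant, with C8 and N3 at its two ends. C8-N3 forms and closes that chain, joining the methylene end of the alkene to the terminal nitrogen. This is the one new bond, and none breaks.

What happens to the double bonds as drawn? C8-C5 drops to a single bond, and C5-C1 rises to a double bond. The double bond from the diazo carbon to the inner nitrogen is drawn as a single bond on the product side.

For both reaction energies the reactant side's energy is taken off the product side's: a difference between the reactant and the product, each at its lowest located minimum; in this class one molecule becomes another; energies, geometries and harmonic frequencies alike come from B3LYP-D3(BJ)/def2-SVP, gas phase; 298.15 K, every species an ideal gas at 1 atm. For this step the calculation gives a reaction energy of -9.2 kcal/mol in electronic energy and of -7.8 kcal/mol in free energy: its correction is +1.4 kcal/mol. The number of molecules stays the same, so translation and nearly all rotation carry over: the entropy term alone comes to +1.0 kcal/mol; zero-point energy and thermal enthalpy make up the other +0.4 kcal/mol of the correction. Across all classes, over 14,077 computed steps in which one molecule becomes another (none larger than 26 non-hydrogen atoms), the corrections have their median at 0.0 kcal/mol; -1.7 kcal/mol to +2.8 kcal/mol holds four in five; a step of an unknown class can go by its electronic reaction energy alone, give or take 2.8 kcal/mol. In this class by itself 97 steps are counted: a median correction of +1.8 kcal/mol, with four in five from +1.0 kcal/mol to +2.4 kcal/mol; this step's own correction lies inside that range. On a further step of the class the estimate of the reaction energy in free energy is its electronic reaction energy plus 1.8 kcal/mol, give or take 0.8 kcal/mol, that range's farthest reach from its median; such a margin covers the correction alone and says nothing of how accurate either reaction energy is. This step by the coarser rule: -9.2 kcal/mol unchanged, against -7.8 kcal/mol from the calculation, a gap of 1.4 kcal/mol, inside that rule's margin of 2.8 kcal/mol. With the class's median instead, -9.2 kcal/mol plus 1.8 kcal/mol makes -7.4 kcal/mol, 0.4 kcal/mol away from the computed -7.8 kcal/mol, inside the class's margin of 0.8 kcal/mol; of the two the class's rule lands nearer.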